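The ring of atoms in which the bonds change can be traced in the reaction as drawn: `Br[C:6]#[N+:1][O-:2].COC(=O)[C:5]#[C:8]C(F)(F)F>>COC(=O)[c:5]1[o:2][n:1][c:6](Br)[c:8]1C(F)(F)F`. As drawn, from left to right, this step is a 1,3-dipolar cycloaddition of a nitrile oxide to an alkyne.

The nitrile oxide `[O-:2][N+:1]#[C:6]Br` brings three atoms to this ring: C6, N1 and O2. C6 is joined to N1 by a triple bond and bears bromine. N1 carries the formal positive charge, and O2, at the other end of the chain, carries the formal negative charge. The alkyne `COC(=O)[C:5]#[C:8]C(F)(F)F` brings the other two atoms, C5 and C8, joined by a triple bond. C5 bears the ester group through its carbonyl carbon, and that ester is a methyl ester. C8 bears the trifluoromethyl group, whose three fluorine atoms stand on the carbon next to C8. The ester group and the trifluoromethyl group therefore stand at opposite ends of the alkyne, and bromine stands at the carbon end of the nitrile oxide. None of C5, C6 and C8 bears hydrogen.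

Two bonds form, and each joins the nitrile oxide to the alkyne: C6-C8 and O2-C5. The labels fix the pairing. The bromine-bearing carbon C6 bonds to C8, the carbon with the trifluoromethyl group, and the oxygen O2 bonds to C5, the carbon with the ester group. Every atom of the two reactants stands in the product `COC(=O)c1onc(Br)c1C(F)(F)F`, and the drawn structures show no bond that breaks.

In that product, a ring of five atoms runs from O2 to N1, on to C6, C8 and C5, and back to O2. C6-N1 and C5-C8, triple bonds in the reactants, are ring bonds there, and N1 and O2 remain neighbours. Bromine stands on the ring carbon next to N1, the ester group on the ring carbon next to O2, and the trifluoromethyl group on C8, between C6 and C5. At the saddle point, C6, N1, O2, C5 and C8 form the ring of the reacting atoms, with C6-C8 and O2-C5 as its two forming bonds.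

At B3LYP-D3(BJ)/def2-SVP in the gas phase: electronic energies, counted from the complex of the two partners; a bond's progress is the share made of its change in Wiberg bond order between the path's two ends. This step's barrier is 10.8 kcal/mol and its reaction energy -82.7 kcal/mol. At the saddle point C6-C8 measures 2.27 Å (bond order 0.24) and O2-C5 measures 2.34 Å (bond order 0.18). There the two forming bonds have come 17% of their way on the mean; in its class, 118 steps computed alike, the median is 18% and eight of ten lie between 16% and 20%: this step lies at the lower edge of that span, within a point of its end. Cut in two at their median reaction energy, -76.2 kcal/mol, these steps part so: the more downhill half has its saddle points at a median of 17%, the other half at 19%: in this class the bonds have come less far at the saddle points of the more downhill steps; this step is of the more downhill half. Three classes computed alike, in the order of their median reaction energies, each with that median and with the median of how far the bonds have come at its saddle points: this step's own class, 118 steps: -76.2 kcal/mol, 18%; 120 steps of the kind a propargyl Claisen-type [3,3]-sigmatropic rearrangement to an allene: -24.9 kcal/mol, 38%; 34 steps of the kind a [2+2] cycloreversion of a beta-lactam to an alkene and an isocyanate: +13.8 kcal/mol, 66%. In this step's class the bonds have come within 2 points of the class's median in eight of ten or more of the steps: so much to allow for on a next step of the class; less far the more downhill that next step is.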